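Start with the bonds that form and break: `C#CCCCN1c2ccccc2[C:1](=[O:3])CS1(=O)=O.[RuH2:6]<-1<-2(<-[P](C(C)C)(CC[NH:4]2CC[P]1(C(C)C)C(C)C)C(C)C)<-[C-]#[O+]>>C#CCCCN1c2ccccc2[C@@H:1]([O-:3])CS1(=O)=O.[RuH+:6]<-1<-2(<-[NH:4](CC[P]1(C(C)C)C(C)C)CC[P]2(C(C)C)C(C)C)<-[C-]#[O+]`

As the drawing has it, C1-H6 forms, and Ru6-H6 breaks. The step is the shift of a hydride from a pincer complex of ruthenium to a carbonyl group, as far as the ion pair. Now look at what sits on the metal. In the starting complex Ru6 bears carbon monoxide and an amine pincer with two diisopropylphosphino arms. Both geometries and energies stem from a neural network potential named OrbMol v2. Ru6 also holds H6 and another hydride, and N4 of the pincer holds H4. At the start the two drawn molecules lie together as a single complex. This is a single step of the cycle, from a complex treated as formed. On the other partner, C1 is the ketone carbon, bonded to O3, in a ring with a sulfonyl group and a fused benzene ring, and the nitrogen of that ring carries a chain ending in an alkyne.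

The forecaster was given the drawing, the kind of step, the method and a note on the starting form, but no number. The forecaster read the hydrides opposite each other on the metal and judged H6 loosely held and strongly hydridic, pushed towards leaving by the electron-rich pincer and the neutral complex. It reasoned that carbon monoxide sat off that axis and mainly stabilised the cationic metal left behind. It judged C1 a good acceptor, an aryl ketone carbon beside a methylene with a strongly withdrawing sulfonyl group, with the ring sulfonamide cutting donation from the aromatic ring, and it expected an early to moderately early transition state. It also expected H4 to hydrogen bond to O3 throughout, building up as negative charge gathered on O3, and reasoned that this made charge separation affordable in the gas phase. The forecaster pictured the product form as an alkoxide held by that hydrogen bond to a cationic metal with an empty site, the remaining hydride opposite helping to stabilise it. It reasoned that separating charge with nothing around the ions cost energy and, mistakenly, that a carbon-hydrogen bond only partly repaid the lost metal-hydride bond (a carbon-hydrogen bond is normally the stronger of the two), but that the activated ketone and tight pairing offset much of this, and it judged the step slightly uphill. It expected Ru6-H6 to stretch only modestly at the transition state, with C1-H6 still long.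

Now for the calculation. OrbMol v2 imitates ωB97M-V/def2-TZVPD, and a small network taught at that level on like steps corrected its electronic energies. The electronic energies hold no zero-point energy, and a hydrogen moves in this step. Gas-phase electronic energy is meant, measured from the starting form. The path crosses a saddle point 9.1 kcal/mol above the start. A single arrangement and conformer of the partners was followed, and a lower one is not ruled out. The guess of 8.0 kcal/mol for the barrier was 1.1 kcal/mol too low. The step ends 2.1 kcal/mol above its start, and that leaves a return barrier of 7.0 kcal/mol. For the end minus the start the forecast came to 3.0 kcal/mol, 0.9 kcal/mol too high.

C1-H6 is 1.62 Å at the saddle point. The forecast of 1.60 Å for C1-H6 at the saddle came out 0.02 Å too short. Ru6-H6 stands at 1.76 Å at the saddle point. On Ru6-H6 in the transition structure the forecaster offered 1.88 Å, which is 0.12 Å too long. O3-C1 is 1.25 Å at the transition state, and Ru6-N4 stands at 2.19 Å in the transition structure. N4-H4 comes to 1.03 Å at the saddle, while at the saddle point O3···H4 is 1.82 Å. At the saddle point the angle Ru6-H6-C1 comes to 148°, and the angle N4-H4-O3 is 150° at the saddle point. At the end H4 is still on N4 and holds O3, and the two ions lie together as a pair. At the end H6 still bridges to Ru6, although the drawing gives no bond. No bond lengths are given for the start and the end, as too few were checked.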